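The step to read is `COC(=O)C[N+:2](=[CH2:7])[O-:6].CC[C:3]#[CH:4]>>CC[C:3]1=[CH:4][O:6][N:2](CC(=O)OC)[CH2:7]1`. In the left-hand molecule, N2 bears a methylene group that leads on to the methyl ester, and the ester group stands one carbon away from the nitrogen. N2 carries the formal positive charge and is doubly bonded to C7, which bears two hydrogens. It is singly bonded to O6, which carries the formal negative charge. In the other molecule the ethyl group stands on C3, and the terminal carbon C4 bears one hydrogen. As drawn, from left to right, this step is a 1,3-dipolar cycloaddition of a nitrone to an alkyne. Partner A is `[CH2:7]=[N+:2]([O-:6])CC(=O)OC`, which bears N2, O6 and C7, and partner B is `[CH:4]#[C:3]CC`, which bears C3 and C4. Two bonds form, C7-C3 and O6-C4. C7-N2 drops to a single bond and C3-C4 drops to a double bond. The product holds a five-membered ring in which N2 and O6 stand side by side, with the ester-bearing arm on N2 and the ethyl group on C3.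

From the structures alone, the barrier should depend mainly on the energy needed to bend partner B and to distort partner A. The forecaster reasoned that the ester group would pull a little electron density from the dipole. That pull should raise the barrier slightly. The forecaster judged this orientation to be the less favoured of the two. For the geometry, the forecaster reasoned that O6-C4 would reach the shorter final length and that O6 would pair with the terminal carbon. It expected O6-C4 to be the shorter and the further developed of the two forming bonds. C7-C3 should trail because of the ethyl group next to C3.

The optimised saddle point has 2.19 Å for C7-C3 and 2.14 Å for O6-C4 at the transition state. Concerning the carbon-carbon distance, the forecast of 2.28 Å for C7-C3 turned out 0.09 Å too long, which counts as a hit. The forecast of 2.10 Å for O6-C4 turned out 0.04 Å too short, which counts as a hit. By bond order is meant the Wiberg bond order in the IAO basis, by charge the IAO charge, at B3LYP-D3(BJ)/def2-SVP. The bond order of C7-C3 at the transition state, 0.34, and that of O6-C4, 0.31, are about the same. C7-C3 stands at 34% of its change in bond order at the transition state, and O6-C4 stands at 29% of its change in bond order. The two forming bonds have made 31% of their change in bond order on average. The blind forecast that O6-C4 would be further along than C7-C3 at the transition state stays open: the calculation does not settle it. The bonds already drawn in the partners appear as C7-N2 with a bond order of 1.39 at the transition state, C3-C4 with a bond order of 2.49 and N2-O6 with a bond order of 1.23. The path has a single stage, and the saddle point is early. Which partner gives electrons to the other? The computed net charges are a net charge of 0.01 e on partner A at the transition state and a net charge of -0.01 e on partner B at the transition state.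

Now the energy. The level is ωB97M-V/def2-TZVP//B3LYP-D3(BJ)/def2-SVP in the gas phase, the energies are given in electronic energy and a barrier is counted from the complex of the two partners, unless something else is named. What does it cost to bend each partner into its shape at the saddle point? The electronic distortion energy of partner A at B3LYP-D3(BJ)/def2-SVP in the gas phase, 14.1 kcal/mol, is larger than that of partner B, 9.1 kcal/mol. Against that cost stands an electronic interaction energy of -16.6 kcal/mol between the two distorted partners at the transition state at B3LYP-D3(BJ)/def2-SVP in the gas phase. How high is the step? The calculation arrives at a 17.7 kcal/mol barrier at ωB97M-V/def2-TZVP//B3LYP-D3(BJ)/def2-SVP in the gas phase, in electronic energy, above the complex of the two partners. The blind forecast of 16.5 kcal/mol for the barrier in electronic energy above the complex of the two partners at ωB97M-V/def2-TZVP//B3LYP-D3(BJ)/def2-SVP in the gas phase turned out 1.2 kcal/mol too low, which counts as a hit. The path then ends with a -46.6 kcal/mol reaction energy at ωB97M-V/def2-TZVP//B3LYP-D3(BJ)/def2-SVP in the gas phase, in electronic energy, between the minima at the two ends of the path.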